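`Brc1ccc(-[c:7]2[n:3][n:6][cH:11][n:2][n:1]2)cc1.[CH:8]#[CH:10]>>Brc1ccc([C@@:7]23[N:3]=[N:6][C@@H:11]([N:2]=[N:1]2)[CH:10]=[CH:8]3)cc1`

`Brc1ccc(-[c:7]2[n:3][n:6][cH:11][n:2][n:1]2)cc1.C[C:8]#[CH:10]>>C[C:8]1=[CH:10][C@@H:11]2[N:6]=[N:3][C@@:7]1(c1ccc(Br)cc1)[N:1]=[N:2]2`

As drawn, from left to right, either reaction is a Diels-Alder reaction of an azine with an alkyne.

The single change between the two: the hydrogen member takes ethyne, with a hydrogen on C8, and the methyl member takes propyne, with a methyl group on C8. So the methyl group sits directly on a reacting atom, one that gains a new bond. C10 carries a hydrogen in both alkynes. The azine partner is the same in both reactions: a tetrazine, a six-membered ring of C7, N3, N6, C11, N2 and N1, with a hydrogen on C11 and on C7 a phenyl group that has bromine para to the ring.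

Two bonds form, C7-C8 and C11-C10, so the alkyne links the two ring carbons. No bond breaks as drawn. C8-C10 drops from a triple to a double bond. In the ring, C7-N1, C7-N3, N2-C11 and N6-C11 each drop to a single bond, and N1-N2 and N3-N6 each rise to a double bond.

Each product is bicyclic: C7 and C11 are bridgeheads joined by three two-atom bridges, N3-N6, N1-N2 and C8-C10. The bromophenyl group stays on C7 and the hydrogen on C11. In the methyl member's product, the methyl group stands on C8, the alkene carbon bonded to C7.

Both members' barriers are counted from the separated molecules; the barriers are given in electronic energy, all of them at B3LYP-D3(BJ)/def2-SVP; the geometries come from the gas phase for both media; a gap is called only where it is larger than 1.0 kcal/mol.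

In the gas phase, the hydrogen member has a barrier of 14.4 kcal/mol and the methyl member one of 13.1 kcal/mol, a gap of 1.3 kcal/mol with the methyl member as the lower.

For the hydrogen member the barrier in a conductor-like polarizable continuum model of toluene is 14.5 kcal/mol, for the methyl member it is 13.1 kcal/mol, a gap of 1.4 kcal/mol with the methyl member as the lower.

Set against the gas phase, the conductor-like model of toluene moves the hydrogen member's barrier by +0.1 kcal/mol and the methyl member's by 0.0 kcal/mol; the methyl member's barrier less the hydrogen member's makes a gap of -1.3 kcal/mol before the change and of -1.4 kcal/mol after, a move of 0.1 kcal/mol.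

Among 150 counted pairs that 119 reactions of the class form, a single barrier moves by a median of 0.2 kcal/mol, the gap of a pair by a median of 0.2 kcal/mol, signs left aside; eight of ten gaps stay within 0.5 kcal/mol; the order that is called in the gas phase, in 74 pairs, stands in the conductor-like model of toluene in 60, is turned round in none and is too close to call in 14; this pair is among those counted.

If a further pair of this class is in question, take the gap in the gas phase as the estimate of the gap in the conductor-like model of toluene, usually to within 0.5 kcal/mol; a single barrier moves no further here than a gap: 0.2 kcal/mol in the median against 0.2 kcal/mol; what is counted is what the change of medium does to a pair's gap, not the error of the continuum model.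

With 0.1 kcal/mol, the move of this pair's gap lies within the allowance of 0.5 kcal/mol; the methyl member has the lower barrier in the gas phase and in the conductor-like model of toluene alike: the order holds.

How often such an estimate holds was counted on some computed cases of the class; for further cases it may hold less often.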